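A first look at `N[CH2:8][CH2:3][NH:2][CH:9]=[C:1]=[O:5]>>N[CH2:8]/[C:1]([O-:5])=[CH:9]\[NH+:2]=[CH2:3]` goes to the aminomethyl carbon C8. On the left of the arrow it is bonded to C3, and on the right it is bonded to C1. The chain of the reactant runs through C8 and C3 to N2, and from there through C9 and C1 to O5. No ring is drawn on either side. The C3-C8 bond breaks and the C8-C1 bond forms in the same step. As drawn, C3-N2 rises to a double bond and C1-O5 drops to a single bond. The product carries a positive formal charge on N2 and a negative one on O5.

The forecaster pictured an intramolecular carbon migration. It assumed a cyclic transition state with C8 partly bonded to both ends. It reasoned that the C3-C8 bond would break heterolytically, with the electrons staying on C8. C8 should then act as the nucleophile toward the electrophilic ketene carbon C1. The lone pair of N2 was expected to push through and make C3 an iminium carbon, and O5 was expected to collect the charge as an enolate. The forecaster thought the nitrogen on C3 would make the departing carbon tolerable. It reasoned that the cumulated system of the ketene would make C1 a willing acceptor.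

The forecaster argued that an unactivated carbon-carbon single bond would have to be broken with the charge separation only partly compensated. It expected a barrier in the range of sigmatropic carbon shifts. The forecaster thought that a conjugated push-pull product would leave the step roughly thermoneutral to mildly uphill. It inferred that the transition state should be central, with two long partial bonds of comparable length. The breaking bond was expected to be somewhat shorter than the forming one.

The calculation locates a saddle point between the two structures, and its geometry is the natural place to begin. Take the bond that is being made. The path offers a C8-C1 distance of 1.53 Å at the product end of the path, and the optimised saddle point has a C8-C1 distance of 2.12 Å at the transition state. The forecast of 2.20 Å for C8-C1 is 0.08 Å longer than the calculated value and counts as a hit. The bond that is being given up comes next, with a C3-C8 distance of 1.54 Å at the reactant end of the path and then a C3-C8 distance of 2.21 Å at the transition state. The forecast of 2.12 Å for C3-C8 is 0.09 Å shorter than the calculated value and counts as a hit. Side by side, C3-C8 at the transition state, 2.21 Å, is longer than C8-C1, 2.12 Å. The forecast that the breaking bond would be shorter than the forming one does not hold.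

The next matter is the height of this saddle point. Barriers are counted from the minimum at the reactant end of the path; unless something else is named they are given in electronic energy, in the gas phase, at ωB97M-V/def2-TZVP//B3LYP-D3(BJ)/def2-SVP. On the geometries optimised at B3LYP-D3(BJ)/def2-SVP, the saddle point's and those of the minima on both sides, the barrier in electronic energy above the minimum at the reactant end of the path in the gas phase comes to 49.7 kcal/mol at B3LYP-D3(BJ)/def2-SVP, 54.5 kcal/mol at M06-2X/def2-TZVP and 54.5 kcal/mol at ωB97M-V/def2-TZVP. The blind forecast of 50.0 kcal/mol for the barrier in electronic energy above the minimum at the reactant end of the path at ωB97M-V/def2-TZVP//B3LYP-D3(BJ)/def2-SVP in the gas phase lies 4.5 kcal/mol under the calculated value.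

What remains is the state of the bonds and atoms at the saddle point. Charges are IAO charges and bond orders are Wiberg bond orders in the IAO basis, at B3LYP-D3(BJ)/def2-SVP. The two bonds that carry the migration appear as C8-C1 with a bond order of 0.41 at the transition state and C3-C8 with a bond order of 0.38. Three further bonds take part, and the computed structure has C3-N2 with a bond order of 1.32, C1-O5 with a bond order of 1.86 and C9-C1 with a bond order of 1.45.

The charges are best read atom by atom, each pair taken along the path. For the migrating carbon the pair is C8 with a charge of -0.14 e at the reactant end of the path and C8 with a charge of -0.25 e at the transition state. For the carbon that receives it the pair is C1 with a charge of 0.36 e at the reactant end of the path and C1 with a charge of 0.31 e at the transition state. For the carbon that gives it up the pair is C3 with a charge of -0.13 e at the reactant end of the path and C3 with a charge of -0.13 e at the transition state.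

The profile itself is plain: the path has a single stage. Progress along the two main bonds can now be stated. C8-C1 has made 42% of its change in bond order at the transition state, and C3-C8 has made 62% of its change in bond order. At the transition state, C8-C1 is less advanced than C3-C8. On average the two forming and breaking bonds stand at 52% of their change in bond order at the transition state, and the calculation gives a synchronicity of 0.81 at the transition state. As for the look of the transition state, the blind forecast that the transition state would be central holds: the transition state is central.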